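Let me read the two molecules as drawn. In `CC[C:7]#[N+:4][CH2-:5]` the atom C5 is a methylene end with a formal negative charge. N4 stands next to it with a formal positive charge. C7 lies on the far side of N4 and carries an ethyl group. In `C/[CH:9]=[CH:2]/C=O` the double bond runs between C9 and C2. C9 carries a methyl group. C2 carries the formyl group. So neither end of that double bond is bare, and the two ends bear different groups.

The open ends of the three-atom chain are C5 and C7. These two atoms must bond to C9 and C2. Either way the product has a five-membered ring with one nitrogen in it, and that ring keeps a carbon-nitrogen double bond. The fork is only a question of which end goes where.

I write out both options. On the formyl-bearing carbon at unsubstituted carbon path, C7-C9 forms and C5-C2 forms: `CC[C:7]#[N+:4][CH2-:5].C/[CH:9]=[CH:2]/C=O>>CC[C:7]1=[N:4][CH2:5][C@H:2](C=O)[C@H:9]1C`. The formyl group then sits on the ring carbon joined to C5, and the methyl group sits on the ring carbon joined to C7. On the formyl-bearing carbon at substituted carbon path, C7-C2 forms and C5-C9 forms: `CC[C:7]#[N+:4][CH2-:5].C/[CH:9]=[CH:2]/C=O>>CC[C:7]1=[N:4][CH2:5][C@H:9](C)[C@H:2]1C=O`. Here the formyl group sits next to C7 with its ethyl group, and the methyl group sits next to C5. On both paths C9-C2 drops to a single bond and C7-N4 drops from a triple to a double bond.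

What would one look for in the structures alone? The forecaster reasoned that the formyl group would pull electron density out of the double bond. It reasoned that C9 would be the electrophilic site and that C2 would best carry negative charge. The forecaster thought that C5 would be the best donor site of the dipole, which is probably mistaken, as in a simple nitrile ylide that site is usually the nitrile carbon, here C7. On its premise about C5, the forecaster expected that joining C5 to C9 and closing C7 onto C2 would give the stronger stabilizing interaction. It argued that the other pairing would set the two polarities against each other. The forecaster judged that the methyl and ethyl groups would only trim that preference. The forecaster expected that the formyl-bearing carbon at substituted carbon path would have the lower barrier.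

For the energies, the level is ωB97M-V/def2-TZVP//B3LYP-D3(BJ)/def2-SVP in the gas phase and the energies are given in electronic energy, unless something else is named; a barrier is counted from the separated molecules. On the two barriers: the blind forecast that the formyl-bearing carbon at substituted carbon path would have the lower barrier does not hold: the barrier in electronic energy above the separated molecules at ωB97M-V/def2-TZVP//B3LYP-D3(BJ)/def2-SVP in the gas phase on the formyl-bearing carbon at unsubstituted carbon path, 1.4 kcal/mol, and that on the formyl-bearing carbon at substituted carbon path, 1.4 kcal/mol, are about the same.

Now I go to the saddle points, one at a time. I start with the pairing of C7 with C9. C5-C2 at the transition state of the formyl-bearing carbon at unsubstituted carbon path, 2.71 Å, is longer than C7-C9, 2.33 Å. Now I take the other pairing, C7 with C2. C5-C9 at the transition state of the formyl-bearing carbon at substituted carbon path, 2.49 Å, is shorter than C7-C2, 2.56 Å.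

Back to the common zero, and I commit to a plain statement of the gap. The barrier in electronic energy above the separated molecules at ωB97M-V/def2-TZVP//B3LYP-D3(BJ)/def2-SVP in the gas phase of the formyl-bearing carbon at substituted carbon path and that of the formyl-bearing carbon at unsubstituted carbon path lie 0.0 kcal/mol apart, which counts as about the same. The formyl-bearing carbon at substituted carbon path and the formyl-bearing carbon at unsubstituted carbon path lie too close to name a winner.

I want the progress of the forming bonds next, and for that I fix the meaning of the term: bond orders are Wiberg bond orders in the IAO basis, at B3LYP-D3(BJ)/def2-SVP. Where on the way from reactants to ring do the saddle points stand? The transition state is early in both paths. I set the two paths side by side on that progress. The two paths are about the same in the mean share of their change in bond order that the two forming bonds have made and the synchronicity, all at the transition state.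

I turn to the two rings at the end of the paths. The reaction energy in electronic energy between the separate, relaxed molecules of the two sides at ωB97M-V/def2-TZVP//B3LYP-D3(BJ)/def2-SVP in the gas phase on the formyl-bearing carbon at unsubstituted carbon path, -73.9 kcal/mol, and that on the formyl-bearing carbon at substituted carbon path, -73.2 kcal/mol, are about the same.

One last comparison of barriers remains. The barrier in electronic energy above the separated molecules at B3LYP-D3(BJ)/def2-SVP in the gas phase on the formyl-bearing carbon at unsubstituted carbon path, -1.8 kcal/mol, and that on the formyl-bearing carbon at substituted carbon path, -2.0 kcal/mol, are about the same.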